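We start with the groups flanking the turning bond in `Clc1c[c:8](Cl)[c:3]([cH:5]c1)-[c:7]1[n:4]n(c[c:2]1[C@H]([OH:6])C(F)(F)C(O)=O)-c1ccccc1`, molecule A, where C7-C3 joins a five-membered ring with two adjacent nitrogens to a chlorinated benzene ring. Next to the axis of molecule A, N4 is bare, C2 bears a branched alkyl carbon, C5 bears a hydrogen and C8 bears a chlorine. We also note a phenyl ring on the far nitrogen, and the carbon on C2 holds a hydroxyl group and a difluorinated chain ending in a carboxylic acid. The step, each time, is the passage of two linked aromatic rings through a common plane. Going through the plane brings C2 of molecule A past C5 and N4 past C8. The source of the structures and energies is a neural network potential named OrbMol v2. In the form it leaves the angle between the two ring planes of molecule A is about 60°, at the saddle point 7°, in the form it reaches about 80°. Where C2 of molecule A passes C5, the nearest approach is O6···H5 at 2.09 Å.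

Our second case is `C1CCC([CH2:9]1)[n:10]1[c:12]([n:14]c2cccnc21)-[c:15]1[cH:16]ccc(C)[c:13]1Cl`, molecule B, where C12-C15 joins a five-membered ring fused to a pyridine ring onto a benzene ring that also holds a methyl group. Of the four atoms beside the axis of molecule B, N14 is bare, N10 bears a branched alkyl carbon, C16 bears a hydrogen and C13 bears a chlorine. That branched carbon belongs to a cyclopentane ring. At the transition state N10 of molecule B faces C16 and N14 faces C13. The angle between the two ring planes of molecule B is about 90° in the form it leaves, 0° in the transition structure and about 85° in the form it reaches. At the saddle point, where N10 of molecule B meets C16, H9···H16 is down to 1.97 Å.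

Our third case is `c12c(cc(c(c1)OC(F)F)F)[c:21]([c:17](-[c:19]1[c:22](cc(NS(=O)(=O)C(C)(C)C)c[cH:23]1)Cl)[n:24]2C1CCCCC1)[C:18](N)=O`, molecule C, where C17-C19 joins the five-membered ring of an indole to a benzene ring. Next to the axis of molecule C, C22 bears a chlorine, C23 bears a hydrogen, C21 bears an acyl carbon and N24 bears a branched alkyl carbon. That acyl carbon, C18, belongs to a primary amide, and the branched carbon sits in a cyclohexane ring. Farther out, the indole carries a fluorine and a difluoromethoxy group on its six-membered ring, and the benzene ring carries a sulfonamide nitrogen joined to a sulfonyl group with a tertiary butyl group. At the transition state C21 of molecule C faces C23 and N24 faces C22. The angle between the two ring planes of molecule C reads 21° in the transition structure, against about 75° in the form it leaves and about 80° in the form it reaches. Where C21 of molecule C passes C23, the nearest approach is C18···H23 at 2.19 Å.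

We tally the bare atoms beside each axis on the board: one nitrogen in molecule A, one nitrogen in molecule B, and none in molecule C. How do the three barriers rank? The scale is gas-phase electronic energy, from the starting minimum. We write down a barrier of 7.5 kcal/mol for molecule A. One starting conformer of each molecule was followed. Counted from the start, the final form of molecule A is 1.9 kcal/mol higher. The potential was built to copy ωB97M-V in def2-TZVPD. Beneath it we put a barrier of 13.1 kcal/mol for molecule B. The end minus the start of molecule B comes to 0.3 kcal/mol, and the two count as level. We finish the column with a saddle point 29.9 kcal/mol above the start for molecule C. One transition state was located per molecule, and more may exist. End minus start of molecule C comes to 0.6 kcal/mol, and the two count as level. The molecules differ in more than the groups next to the axis. We now set the three numbers side by side on the board. From the lowest barrier to the highest the order is molecule A, molecule B, molecule C.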